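`O=[S@@:3]1[CH2:1][CH:5]=[CH:7][C@H:6](c2ccncc2)[O:8]1`

A: Take the ring in which the bonds change. It holds six atoms, running S3, C1, C5, C7, C6, O8 and back to S3.

B: What sits on it?

A: S3 carries a second oxygen outside the ring, and C6 carries the pyridyl group. C1 is a methylene end, and C5 and C7 are joined by the one carbon-carbon double bond of the ring.

B: Write out the step.

A: As drawn, the step is `O=[S@@:3]1[CH2:1][CH:5]=[CH:7][C@H:6](c2ccncc2)[O:8]1>>O=[S:3]=[O:8].c1cc(/[CH:6]=[CH:7]/[CH:5]=[CH2:1])ccn1`.

B: And its class?

A: The step drawn here, read from left to right, is a retro-hetero-Diels-Alder loss of sulfur dioxide from a sultine to a diene.

B: Then read the bonds off the two sides of the drawing.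

A: C1-S3 breaks and C6-O8 breaks. On the right, C1-C5 rises to a double bond, C7-C6 rises to a double bond, C5-C7 drops to a single bond, and O8-S3 rises to a double bond.

B: So one ring gives two species: the sulfur with its two oxygens, and an open chain of four carbons with the pyridyl group on C6. Settle the terms, and then we walk the path.

A: Energies are given in electronic energy at B3LYP-D3(BJ)/def2-SVP in the gas phase, unless something else is named, and a barrier is counted from the minimum at the reactant end of the path. Bond orders are Wiberg bond orders in the IAO basis and charges are IAO charges. The path runs in one stage.

B: Where does the transition state lie?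

A: The transition state lies at 41% of the stretch of the path in which the bonds change.

B: How high is that point?

A: The calculation arrives at a barrier of 17.2 kcal/mol in electronic energy above the minimum at the reactant end of the path at B3LYP-D3(BJ)/def2-SVP in the gas phase. Beside it stands a barrier of 20.6 kcal/mol in electronic energy above the minimum at the reactant end of the path at ωB97M-V/def2-TZVP//B3LYP-D3(BJ)/def2-SVP in the gas phase.

B: How far have the two breaking bonds changed at the transition state?

A: The two breaking bonds have made 51% of their change in bond order at the transition state, on average: by that measure (under 40% early, over 60% late) it is central; where it lies on the way, in per cent of the stretch, is another measure.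

B: Carry on along the path. What do the atoms of the ring show beyond that point?

A: Watch C1-S3 and C6-O8. 51% into the stretch of the path in which the bonds change, the electronic energy at B3LYP-D3(BJ)/def2-SVP in the gas phase stands at 16.1 kcal/mol above the minimum at the reactant end of the path; C1-S3 is 2.30 Å long (bond order 0.34), C6-O8 is 2.10 Å long (0.26).

B: And what do C1-S3 and C6-O8 show at the far side of the stretch?

A: 97% into that stretch the energy stands at 7.1 kcal/mol; C1-S3 is 2.77 Å long (bond order 0.09), C6-O8 is 2.56 Å long (0.05). At 97% of that stretch the path is not yet at its end: the energy there lies 2.5 kcal/mol above the minimum at the product end of the path. The step comes with a 4.6 kcal/mol reaction energy in electronic energy between the minima at the two ends of the path at B3LYP-D3(BJ)/def2-SVP in the gas phase.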